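Here is the reaction on our board, with the reacting atoms labelled: `[O:2]=[CH:1]c1c2-c(c(-c3ccccc3)c1)ccc(C(N)=O)cc2.C1C[C@H]([N:9](C1)[C:6]1=[CH:3]COCC1)[C:8]([OH:4])=O>>C1OCC/[C:6]([C@H:3]1[C@@H:1]([OH:2])c1cc(-c2ccccc2)c2-c1ccc(cc2)C(=O)N)=[N+:9]1\CCC[C@H]1[C:8]([O-:4])=O`. C1 is an aldehyde carbon with O2 as its oxygen. In the substrate a five-membered ring is fused to a seven-membered ring; the five-membered ring bears the aldehyde and a phenyl group, and the seven-membered ring bears the carboxamide. C3 is an enamine carbon doubly bonded to C6, and C6 bears N9. In the pyranone proline enamine a six-membered ring holds an ether oxygen, and a five-membered ring holds the nitrogen. The carboxylic acid sits on the ring carbon next to that nitrogen, with C8 as its carbon and O4 and H4 as its hydroxyl group. We mark the changes: C1-C3 forms, O2-H4 forms, and H4-O4 breaks. C6-C3 drops to a single bond, N9-C6 becomes a double bond, and C1-O2 turns into a single bond.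

What happens here is an addition of a proline enamine to an aldehyde.

What would one expect from these structures? The forecaster reasoned that the acid would activate the carbonyl. It thought that the five-membered ring would push density into the carbonyl, which should make C1 a poorer electrophile. It argued that a strong contact between acid and aldehyde would offset part of the intrinsic barrier. It judged that charge separation and the deactivated aldehyde would raise the barrier.

We need an energy now: gas-phase electronic energy is meant, measured from the isolated molecules, unless noted. A neural network potential named OrbMol v2 gave the geometries and energies. The saddle point stands at a 6.1 kcal/mol barrier above the separate molecules, in electronic energy. The blind forecast of 9.0 kcal/mol for the barrier in electronic energy above the isolated molecules came out 2.9 kcal/mol too high. A single initial conformer stands behind the barrier.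

Next we change the kind of energy. In the treatment of low modes after Grimme, each vibration's entropy lies between that of a harmonic oscillator and that of a free rotor, and the softer the vibration, the closer to the rotor; zero-point energy and enthalpy stay harmonic. On the board we now write a 22.0 kcal/mol barrier above the separated molecules, in free energy (1 atm, 298 K, low modes treated after Grimme). Free energy instead of electronic energy raises the barrier measured from the separated molecules by 15.9 kcal/mol.

From where do we count? A second count gives a 20.8 kcal/mol barrier above the complex of both partners, in electronic energy. From the partners' complex the electronic barrier is 14.7 kcal/mol higher than from the separate molecules. Its counterpart reads as a 20.4 kcal/mol barrier above the complex of both partners, in free energy.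

Where does the step go? The forecaster reasoned that turning a carbon-oxygen pi bond into a carbon-carbon sigma bond would be favourable. It expected the zwitterion to be costly, and it expected the lost aldehyde conjugation to reduce the driving force. It thought that close contact between the iminium and carboxylate groups would ease that cost. It guessed that the step would run downhill.

The step shows a 5.0 kcal/mol reaction energy between the two end minima (the zero here is the complex, not the separate molecules), in electronic energy. We also note a -9.7 kcal/mol reaction energy between the isolated, relaxed molecules of the two sides, in electronic energy. The blind forecast of -6.0 kcal/mol for the reaction energy in electronic energy between the separate, relaxed molecules of both sides ended up 3.7 kcal/mol too high. The potential imitates ωB97M-V in def2-TZVPD. The energy of the saddle point was lowered by three tenths of a kcal/mol, a correction fitted to DFT on steps of this kind. Electronic energies hold no zero-point energy, while a hydrogen moves in this step.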